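The step as drawn: `C[C:1](C[C:2](=O)[OH:8])=[C:5](O)O>>C[C:1]1([C:5](O)(O)[OH:8])C[C:2]1=O`.

Sorted by what happens to the bonds, this step stands with steps that start from one molecule, from a public data set, recomputed alike, in which likewise a carbon-carbon bond forms, a carbon-oxygen bond forms, a carbon-oxygen bond breaks and a carbon-carbon double bond becomes a single bond. The sorting looks at the changing bonds and at which of them share an atom, at nothing beyond in the molecule; the members hold up to 10 non-hydrogen atoms.

Which bonds does this step make and break? C2-C1 and C5-O8 form, C2-O8 breaks, and C5-C1 drops to a single bond.

What does the one reactant molecule hold at these atoms? It is a carboxylic acid. C2 is the acid carbon, with its carbonyl oxygen and the hydroxyl oxygen O8, and a methylene group links C2 to C1. C1 is an alkene carbon that bears a methyl group and stands in the double bond to C5. C5, the other alkene carbon, carries two hydroxyl groups.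

Which atoms does the change connect? O8 passes with its hydrogen from the acid carbon C2 to C5. C1 and C2 are both attached to the methylene carbon, so the new C2-C1 bond closes a ring.

What is new in the product? It is a cyclopropanone: a ring of three carbons, made up of C1, the methylene carbon and the ketone carbon C2. C1 now bears the methyl group and C5 outside that ring, and C5 now bears three hydroxyl groups.

And at the saddle point? There the reacting atoms C1, C2, O8 and C5 form a ring of four atoms.

The geometries come from B3LYP-D3(BJ)/def2-SVP; the barriers, electronic energies in the gas phase, count from the minimum at the reactant end of the path. This step's barrier is 74.7 kcal/mol at B3LYP/def2-SVP and 74.6 kcal/mol at B3LYP-D3(BJ)/def2-SVP: it moves by -0.1 kcal/mol. The 125 steps of its class computed alike show -0.6 kcal/mol in the median for that change, eight of ten between -1.5 kcal/mol and +0.1 kcal/mol: this step lies inside that span. Here the allowance outweighs the class's median move, -0.6 kcal/mol; for a next step of this class computed alike, add the class's median to its barrier at B3LYP/def2-SVP and allow 0.9 kcal/mol either way for the barrier at B3LYP-D3(BJ)/def2-SVP: it held in eight of ten or more of these steps. This step's own barriers, 74.7 kcal/mol at B3LYP/def2-SVP and 74.6 kcal/mol at B3LYP-D3(BJ)/def2-SVP, differ by 0.1 kcal/mol; the class's median added gives a sum of 74.1 kcal/mol, 0.5 kcal/mol away: within the allowance; here the barrier at B3LYP/def2-SVP taken as it is lies nearer than the sum. The 125 steps counted include this step.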